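We start with what sits on the reacting atoms, and the step as drawn goes on the board: `C/[CH:5]=[CH:7]/[CH2:8][CH2:2]/[CH:6]=[CH:3]/c1cc(F)cc(F)c1>>C[C@H:5]([CH:7]=[CH2:8])[C@H:3](c1cc(F)cc(F)c1)[CH:6]=[CH2:2]`. On the left, C5 carries a methyl group and C3 carries a phenyl ring with two fluorine atoms on it. Each of these two carbons is one end of a double bond, C5 to C7 and C3 to C6. Between those double bonds we have C8 and C2, two methylene carbons joined to each other. On the right, C5 and C3 are bonded to each other, and each bears its old substituent and a vinyl group. So C5-C3 forms and C8-C2 breaks. C7-C8 rises to a double bond, and so does C2-C6. C5-C7 drops to a single bond, and so does C6-C3.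

As drawn, from left to right, this step is a Cope rearrangement.

We optimise the saddle point and the minima on both sides at B3LYP-D3(BJ)/def2-SVP in the gas phase. At that saddle point the reacting atoms form a ring of six atoms, in a chair shape. How high is the saddle point above the reactant? What is the energy of the product against the reactant? And what do these two quantities come to at other levels on these geometries?

What follows is electronic energy at B3LYP-D3(BJ)/def2-SVP in the gas phase, with each barrier counted from the reactant at its lowest located minimum, wherever nothing else is named. For this step the calculation gives a barrier that comes to 33.7 kcal/mol in electronic energy above the reactant at its lowest located minimum at B3LYP-D3(BJ)/def2-SVP in the gas phase. Beside it we write a reaction energy of 8.2 kcal/mol in electronic energy between the reactant and the product, each at its lowest located minimum at B3LYP-D3(BJ)/def2-SVP in the gas phase.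

Every other level is a single point on these geometries. We take B3LYP/6-31G(d) next. Here we have a barrier that comes to 40.0 kcal/mol in electronic energy above the reactant at its lowest located minimum at B3LYP/6-31G(d)//B3LYP-D3(BJ)/def2-SVP in the gas phase. Going from B3LYP-D3(BJ)/def2-SVP to B3LYP/6-31G(d)//B3LYP-D3(BJ)/def2-SVP, in electronic energy in the gas phase, raises the barrier, counted from the reactant at its lowest located minimum, by 6.3 kcal/mol. We also note a reaction energy of 12.4 kcal/mol in electronic energy between the reactant and the product, each at its lowest located minimum at B3LYP/6-31G(d)//B3LYP-D3(BJ)/def2-SVP in the gas phase.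

Now we change the functional and go to PBE0-D3(BJ)/def2-SVP. The step comes out with a barrier that comes to 36.5 kcal/mol in electronic energy above the reactant at its lowest located minimum at PBE0-D3(BJ)/def2-SVP//B3LYP-D3(BJ)/def2-SVP in the gas phase. Going from B3LYP-D3(BJ)/def2-SVP to PBE0-D3(BJ)/def2-SVP//B3LYP-D3(BJ)/def2-SVP, in electronic energy in the gas phase, raises the barrier, counted from the reactant at its lowest located minimum, by 2.8 kcal/mol. The product side shows a reaction energy of 8.5 kcal/mol in electronic energy between the reactant and the product, each at its lowest located minimum at PBE0-D3(BJ)/def2-SVP//B3LYP-D3(BJ)/def2-SVP in the gas phase.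

That leaves one functional with two basis sets, and we begin with M06-2X/6-311+G(d,p). The computed step has a barrier that comes to 36.5 kcal/mol in electronic energy above the reactant at its lowest located minimum at M06-2X/6-311+G(d,p)//B3LYP-D3(BJ)/def2-SVP in the gas phase. Going from B3LYP-D3(BJ)/def2-SVP to M06-2X/6-311+G(d,p)//B3LYP-D3(BJ)/def2-SVP, in electronic energy in the gas phase, raises the barrier, counted from the reactant at its lowest located minimum, by 2.8 kcal/mol. For the product we write a reaction energy of 5.3 kcal/mol in electronic energy between the reactant and the product, each at its lowest located minimum at M06-2X/6-311+G(d,p)//B3LYP-D3(BJ)/def2-SVP in the gas phase.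

The other basis set brings us to M06-2X/def2-TZVP. On the board goes a barrier that comes to 37.6 kcal/mol in electronic energy above the reactant at its lowest located minimum at M06-2X/def2-TZVP//B3LYP-D3(BJ)/def2-SVP in the gas phase. Going from B3LYP-D3(BJ)/def2-SVP to M06-2X/def2-TZVP//B3LYP-D3(BJ)/def2-SVP, in electronic energy in the gas phase, raises the barrier, counted from the reactant at its lowest located minimum, by 3.9 kcal/mol. Beside it stands a reaction energy of 6.4 kcal/mol in electronic energy between the reactant and the product, each at its lowest located minimum at M06-2X/def2-TZVP//B3LYP-D3(BJ)/def2-SVP in the gas phase.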